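`O[C:2](O)=[O:8].N/[CH:9]=[CH:6]\O`

Which groups stand on or next to the reacting atoms? In carbonic acid, C2 carries two hydroxyl groups and a double bond to O8. The other molecule is an ethene with two substituents: a carbon-carbon double bond joins C9 and C6, C9 carries an amino group and one hydrogen, and C6 carries a hydroxyl group and one hydrogen. Both molecules are open-chain and neutral as drawn. With its labels, the reaction is `O[C:2](O)=[O:8].N/[CH:9]=[CH:6]\O>>N[CH:9]1[O:8][C:2](O)(O)[CH:6]1O`.

In this step a carbon-carbon bond forms, a carbon-oxygen bond forms, a carbon-carbon double bond becomes a single bond and a carbon-oxygen double bond becomes a single bond; the steps of its class, steps that start from two molecules, taken from a public data set and computed anew, all share this pattern of bonds between the same elements. Membership goes by the changing bonds and by which of them share an atom, not by what else the molecules bear; the largest member has 10 non-hydrogen atoms.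

Which atoms of the two molecules become bonded? C2-C6 forms, joining the central carbon of the acid to the alkene carbon that bears the hydroxyl group. O8-C9 forms, joining the oxygen of the acid's double bond to the alkene carbon that bears the amino group.

Which bonds give up their double-bond order? C6-C9 drops to a single bond, and C2-O8 drops to a single bond.

What shape do the reacting atoms take at the saddle point? They form a ring of four atoms.

What is new in the product? A four-membered ring closes, with C2 bonded to C6 and O8, and O8 bonded to C9. C2 now bears two hydroxyl groups and its two ring bonds, C6 a hydroxyl group and a hydrogen, C9 an amino group and a hydrogen, and O8 two carbon neighbours.

Measured from the separated molecules, the two barriers share one level, B3LYP-D3(BJ)/def2-SVP, which also gave geometries and harmonic frequencies; each gas counts as ideal, 1 atm, 298.15 K; in this class two molecules meet at the saddle point. Zero-point energy, thermal enthalpy and entropy all change on the way up; the first two changes, and minus the temperature times the third, make the electronic barrier a free energy of activation. For this step the calculation gives 32.6 kcal/mol in electronic energy and 45.0 kcal/mol in free energy: its correction is +12.4 kcal/mol. +13.2 kcal/mol is the entropy term by itself: where two molecules moved and turned freely, one unit does so at the saddle point, and the rest has become vibration. 181 of this class's steps give a median correction of +13.7 kcal/mol; their middle four fifths span +12.1 kcal/mol to +15.3 kcal/mol; the step told here lies inside that range. On a further step of the class add 13.7 kcal/mol to the electronic barrier and keep a margin of 1.6 kcal/mol: that held in at least four of five counted steps. Here: 32.6 kcal/mol plus 13.7 kcal/mol makes 46.3 kcal/mol, against 45.0 kcal/mol computed: 1.3 kcal/mol apart, inside the margin.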